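The reactant end of the path holds the two partners, and the step as drawn is `CCOC(=O)/[CH:8]=[S+:4]/[O-:3].CS[CH:7]=[CH2:6]>>CCOC(=O)[C@H:8]1[S:4][O:3][CH2:6][C@H:7]1SC`. The step drawn here, read from left to right, is a 1,3-dipolar cycloaddition of a sulfine (a thiocarbonyl oxide) to an alkene. This sulfine has two forms, and this step starts from the one with the larger group on carbon across from the oxygen; its barrier and reaction energy count from that form alone.

In the sulfine, C8 carries the ester group and one hydrogen and is double-bonded to S4. S4 bears the formal positive charge, and O3, bonded to S4, bears the formal negative charge. In the alkene, C7 carries the methylthio group and is double-bonded to C6, the methylene end. Reading across the drawing, two bonds form: C8-C7 and O3-C6. C6 is the alkene carbon that meets O3, and C7 is the one that meets C8. C8-S4 drops to a single bond, and C7-C6 drops to a single bond. The drawn product holds a five-membered ring of C8, S4, O3, C6 and C7, with the ester group on C8 and the methylthio group on C7.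

To follow the path, energies and bond orders are needed. Unless something else is named, an energy here is an electronic energy at B3LYP-D3(BJ)/def2-SVP in the gas phase and a barrier is counted from the complex of the two partners. Further, by bond order is meant the Wiberg bond order in the IAO basis. How far apart do C8 and C7 stand, and O3 and C6, near the start of the stretch in which the bonds change? Once 1% of the stretch of the path in which the bonds change lies behind, the electronic energy at B3LYP-D3(BJ)/def2-SVP in the gas phase has come to 6.2 kcal/mol above the complex of the two partners; C8-C7 measures 2.81 Å (bond order 0.04), O3-C6 measures 2.51 Å (0.08).

At the transition state the reacting atoms form a ring of five atoms, endo in shape, with the ester carbonyl group s-trans to the C8-S4 double bond. How high does the path stand there? The calculation gives a 17.5 kcal/mol barrier in electronic energy above the complex of the two partners at B3LYP-D3(BJ)/def2-SVP in the gas phase. Beside it stands a 25.9 kcal/mol barrier in electronic energy above the complex of the two partners at ωB97M-V/def2-TZVP//B3LYP-D3(BJ)/def2-SVP in the gas phase.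

Where does the transition state lie? 47% of the stretch of the path in which the bonds change lies before the transition state.

Which lengths and bond orders do C8-C7 and O3-C6 have at that place? Once 47% of the stretch of the path in which the bonds change lies behind, the electronic energy at B3LYP-D3(BJ)/def2-SVP in the gas phase has come to 17.5 kcal/mol above the complex of the two partners; C8-C7 measures 2.36 Å (bond order 0.31), O3-C6 measures 1.95 Å (0.45).

What share of their change have the two forming bonds made at the transition state? The two forming bonds have made 39% of their change in bond order at the transition state, on average: by that measure (under 40% early, over 60% late) it is early; where it lies on the way, in per cent of the stretch, is another measure.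

The path runs in one stage. The atoms to look at once more are C8 and C7, then O3 and C6. What do C8-C7 and O3-C6 show as the stretch runs out? Once 96% of the stretch of the path in which the bonds change lies behind, the electronic energy at B3LYP-D3(BJ)/def2-SVP in the gas phase has come to 17.3 kcal/mol below the complex of the two partners; C8-C7 measures 1.78 Å (bond order 0.86), O3-C6 measures 1.45 Å (0.95).

The point at 96% of that stretch is not the path's end: its energy stands 13.9 kcal/mol above the minimum at the product end of the path. For the whole step, the calculation finds a -31.2 kcal/mol reaction energy in electronic energy between the minima at the two ends of the path at B3LYP-D3(BJ)/def2-SVP in the gas phase.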